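The drawing is `[C:6](C)(C)([CH3:1])[O:4][C:2](=[O:8])N(c1c2n(ccn1)c(cn2)-c1c[nH]nc1)c1snc(C)c1>>c1c(cn[nH]1)-c1cnc2c(N([C:2]([OH:8])=[O:4])c3cc(C)ns3)nccn21.C[C:6](=[CH2:1])C`.

The forecaster thought of one cyclic event on seeing this: O8 would reach back to H1 while O4-C6 would break. Read left to right, the step is a loss of isobutene from a tert-butyl carbamate.

What do the structures themselves say? C2 is the carbonyl carbon, joined to O8, to O4 and to the nitrogen that bears the two ring systems. O4 links C2 to the tert-butyl carbon C6, and C1 is one of the methyl carbons on C6, bearing H1. As drawn, O8-H1 forms, and O4-C6 and C1-H1 break. C2-O8 turns into a single bond, C2-O4 becomes double, and C6-C1 rises to a double bond. In the product `[O:4]=[C:2]([OH:8])N(c1c2ncc(-c3cn[nH]c3)n2ccn1)c1snc(c1)C` the former H1 is bonded to O8, and `C[C:6](=[CH2:1])C` carries the double bond between C6 and C1.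

How far should each bond stretch at the transition state? The forecaster reasoned that the tertiary carbon C6 could stabilise developing cationic character through its three alkyl groups. It expected O4-C6 to stretch well ahead of the hydrogen transfer. The forecaster pictured the carbamate unit taking on carboxylate-like character, with negative charge shared between O4 and O8. It reasoned that O8 would then be basic enough to pull H1 from what would effectively be a tert-butyl cation. C1-H1 should be stretched only moderately, with H1 somewhat closer to carbon.

How high should the barrier be? The forecaster reasoned that the isothiazole and the fused imidazopyrazine would draw the nitrogen lone pair away from the carbonyl. That pull should lower the basicity of O8, but it should also make the carbamate a better leaving group. The forecaster judged that these two effects would partly cancel and that a slight net benefit would remain. It reasoned that the missing zero-point softening should push an electronic barrier slightly higher, and that the good leaving group should pull it back.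

Now the calculation. OrbMol v2 (a neural network potential) provided both energies and geometries. The potential mimics ωB97M-V with def2-TZVPD. Each electronic energy includes a correction from a small network taught on related steps at the potential's target DFT level. Barriers count from the starting minimum, in gas-phase electronic energy.

How high is the climb? The calculation yields an activation barrier of 41.3 kcal/mol. The blind guess of 38.0 kcal/mol for the barrier lies 3.3 kcal/mol under the calculated value. The balance of the whole step is an energy of reaction of 14.0 kcal/mol from start to end of the path, where the products lie together as one complex. The path began from a single initial conformer.

What of the bond to the tert-butyl carbon? The pair O4 and C6 shows an O4-C6 length of 1.47 Å at the reactant end of the path and an O4-C6 distance of 2.25 Å at the saddle. The guess of 2.35 Å for O4-C6 is 0.10 Å longer than the calculated value.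

How far has each bond changed at the transition state? The Wiberg bond orders are those of GFN2-xTB. The two breaking bonds appear with an O4-C6 bond order of 0.16 in the transition state and a C1-H1 bond order of 0.54. The forming bond has an O8-H1 bond order of 0.27. Around the carbonyl carbon and in the alkene unit, the structure carries a C2-O8 bond order of 1.39, a C2-O4 bond order of 1.50 and a C6-C1 bond order of 1.37.

Where does the moving hydrogen stand on the oxygen side? The pair O8 and H1 shows O8-H1 measuring 1.41 Å in the transition structure and an O8-H1 distance of 0.98 Å at the end of the path.

And on the carbon side? The pair C1 and H1 shows C1-H1 of length 1.09 Å at the start of the path and a C1-H1 distance of 1.25 Å at the saddle point. The forecast of 1.30 Å for C1-H1 is 0.05 Å longer than the calculated value. Zero-point energy is left out of the electronic energies, while a hydrogen moves in this step.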